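`C[N+:6](=[CH2:9])[CH2-:2].COCC[C:5]#[CH:3]>>COCC[C:5]1=[CH:3][CH2:9][N:6](C)[CH2:2]1`

`C[N+:6](=[CH2:9])[CH2-:2].FC(F)(F)C[C:5]#[CH:3]>>C[N:6]1[CH2:9][CH:3]=[C:5](CC(F)(F)F)[CH2:2]1`

The two reactions shown share their class: either one, taken from left to right as drawn, is a 1,3-dipolar cycloaddition of an azomethine ylide to an alkyne. The methoxymethyl member and the trifluoromethyl member have the same azomethine ylide on the left-hand side: N6 bears a methyl group, a formal positive charge, a double bond to the methylene carbon C9 and a single bond to C2, a methylene carbon with a formal negative charge. Beside the ylide stands a terminal alkyne in each member, with the triple bond C3-C5; C3 bears hydrogen, and C5 bears a chain. On the right-hand side stands one uncharged molecule with a ring of five atoms: N6, C2, C5, C3 and C9. The bonds C9-C3 and C2-C5 are new there, and they close that ring. N6-C9 drops to a single bond, and C3-C5 is a double bond on the right-hand side; none of the bonds between these atoms is gone. The chain on C5 begins with a methylene carbon in both members. The changed group stands on that methylene: a methoxymethyl group in the methoxymethyl member, a trifluoromethyl group in the trifluoromethyl member. On each side of the reaction, that methylene lies between the group and C5, and on the right-hand side it stands outside the ring, attached to the ring carbon C5.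

What is compared throughout is the electronic reaction energy in the gas phase; two reaction energies within 1.0 kcal/mol of each other are too close to call; otherwise the more negative one is named as the lower; the structures of reactants and products were optimised once, at B3LYP-D3(BJ)/def2-SVP, and both levels use them; both reaction energies are defined alike: the difference between the separate, relaxed molecules of the two sides, with the left-hand side subtracted. At B3LYP-D3(BJ)/def2-SVP, -85.4 kcal/mol is computed as the reaction energy of the methoxymethyl member, -88.5 kcal/mol as that of the trifluoromethyl member: the trifluoromethyl member is lower in reaction energy by 3.1 kcal/mol. The methoxymethyl member has a reaction energy of -76.6 kcal/mol at B3LYP-D3(BJ)/def2-TZVP, the trifluoromethyl member one of -80.1 kcal/mol, so that the trifluoromethyl member lies 3.5 kcal/mol lower. On paper, the trifluoromethyl member's reaction forwards and the methoxymethyl member's backwards add up to an exchange, whose energy is the trifluoromethyl member's reaction energy less the methoxymethyl member's. As the level changes, the methoxymethyl member's reaction energy shifts by +8.8 kcal/mol, the trifluoromethyl member's by +8.4 kcal/mol; the difference was -3.1 kcal/mol and becomes -3.5 kcal/mol: a change of 0.4 kcal/mol. From 374 reactions of this class 545 pairs were formed and counted: 0.5 kcal/mol is the median size of a difference's change, 7.3 kcal/mol that of a reaction energy's shift; in eight pairs out of ten the change is 0.9 kcal/mol or less; of 468 pairs with a lower member at B3LYP-D3(BJ)/def2-SVP, that member is still the lower at B3LYP-D3(BJ)/def2-TZVP in 448, the other one in none, and the call is too close in 20; this pair was itself counted. If a further pair from the class is to be judged, the difference at B3LYP-D3(BJ)/def2-SVP is kept as the estimate at B3LYP-D3(BJ)/def2-TZVP, with 0.9 kcal/mol either way covering eight cases out of ten; in 448 of the 468 ranked pairs the lower member stays the same; single reaction energies are shifted at least twice as much, 7.3 kcal/mol against 0.5 kcal/mol in the median; the counts compare one setting with the other and give no verdict on either level. For this pair the rule is off by 0.4 kcal/mol, a miss within the 0.9 kcal/mol that covers eight pairs in ten; the trifluoromethyl member stays the lower member, at B3LYP-D3(BJ)/def2-SVP and at B3LYP-D3(BJ)/def2-TZVP.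

How often such an estimate holds was counted on some computed cases of the class; for further cases it may hold less often.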